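What exactly is "the barrier" of this step, when one saddle point can carry several different numbers?

Start from the drawing: `FC(F)(F)/[CH:8]=[CH:7]/[CH:1]=[CH2:3].O=C1OCC[C:9]1=[CH2:6]>>O=C1OCC[C@:9]12[C@H:8](C(F)(F)F)[CH:7]=[CH:1][CH2:3][CH2:6]2`. C8 carries the trifluoromethyl group, and C3, at the other end of the diene, is a bare methylene end. C9 stands in a five-membered ring, directly beside the carbonyl carbon, and C6 is its methylene end. Two new bonds, C3-C6 and C8-C9, form. C7-C8, C3-C1 and C6-C9 each drop to a single bond, and C1-C7 rises to a double bond. A six-membered ring closes through C9, C8, C7, C1, C3 and C6, and C9 ends up shared by both rings.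

The step drawn here, read from left to right, is a Diels-Alder reaction.

The forecaster reasoned that the trifluoromethyl group would make the diene a poorer partner for an electron-poor dienophile. The forecaster judged that the quaternary centre forming at C9 would push the barrier up as well. The forecaster also expected a release of energy from two pi bonds turning into two sigma bonds. It expected the quaternary centre and the adjacent trifluoromethyl group to reduce that release somewhat.

Now for the energies, and a convention comes before them: unless something else is named, barriers are counted from the separated molecules and given in electronic energy, in the gas phase, at ωB97M-V/def2-TZVP//B3LYP-D3(BJ)/def2-SVP. On that footing, the calculation finds a 19.7 kcal/mol barrier at ωB97M-V/def2-TZVP//B3LYP-D3(BJ)/def2-SVP in the gas phase, in electronic energy, above the separated molecules. The blind forecast of 25.0 kcal/mol for the barrier in electronic energy above the separated molecules at ωB97M-V/def2-TZVP//B3LYP-D3(BJ)/def2-SVP in the gas phase turned out 5.3 kcal/mol too high.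

Keep the same saddle point and change only the kind of energy. With zero-point energy, the step has a 21.5 kcal/mol barrier at ωB97M-V/def2-TZVP//B3LYP-D3(BJ)/def2-SVP in the gas phase, in electronic energy with zero-point energy, above the separated molecules. Enthalpy comes next, with a 20.8 kcal/mol barrier at ωB97M-V/def2-TZVP//B3LYP-D3(BJ)/def2-SVP in the gas phase, in enthalpy, above the separated molecules.

The free energy of activation is the difference in free energy between the saddle point and the separated molecules, the quantity that enters the rate of a step.

The harmonic treatment gives a 35.4 kcal/mol barrier at ωB97M-V/def2-TZVP//B3LYP-D3(BJ)/def2-SVP in the gas phase, in free energy (harmonic, 1 atm), above the separated molecules. Treating the low modes after Grimme leads to a 36.1 kcal/mol barrier at ωB97M-V/def2-TZVP//B3LYP-D3(BJ)/def2-SVP in the gas phase, in free energy (low modes after Grimme, 1 atm), above the separated molecules. Changing the standard state brings us to a 33.6 kcal/mol barrier at ωB97M-V/def2-TZVP//B3LYP-D3(BJ)/def2-SVP in the gas phase, in free energy (harmonic, 1 M), above the separated molecules and to a 34.2 kcal/mol barrier at ωB97M-V/def2-TZVP//B3LYP-D3(BJ)/def2-SVP in the gas phase, in free energy (low modes after Grimme, 1 M), above the separated molecules.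

That leaves the question of where the step leads. The step has a -40.3 kcal/mol reaction energy at ωB97M-V/def2-TZVP//B3LYP-D3(BJ)/def2-SVP in the gas phase, in electronic energy, between the minima at the two ends of the path. It also has a -38.1 kcal/mol reaction energy at B3LYP-D3(BJ)/def2-SVP in the gas phase, in electronic energy, between the minima at the two ends of the path. The calculation further shows a -44.0 kcal/mol reaction energy at ωB97M-V/def2-TZVP//B3LYP-D3(BJ)/def2-SVP in the gas phase, in electronic energy, between the separate, relaxed molecules of the two sides. The blind forecast of -35.0 kcal/mol for the reaction energy in electronic energy between the separate, relaxed molecules of the two sides at ωB97M-V/def2-TZVP//B3LYP-D3(BJ)/def2-SVP in the gas phase turned out 9.0 kcal/mol too high.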